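`Cl[C:9]#[N+:8][N-:4]c1ccccc1.CO[C:6](C)=[CH2:7]`

The ring in which the bonds change has five atoms: C9, N8 and N4 from `Cl[C:9]#[N+:8][N-:4]c1ccccc1`, and C6 and C7 from `CO[C:6](C)=[CH2:7]`. In the three-atom chain of the one molecule, C9 bears the chlorine, N4 bears the phenyl group, and N8 stands between them with a formal positive charge, against the formal negative charge on N4. In the other molecule the double bond joins C6, which carries the methoxy and methyl groups, to C7, a methylene end.

The ends of the chain can meet the ends of the double bond in two ways, and each way makes two new bonds. The substituted carbon at nitrogen path is drawn as `Cl[C:9]#[N+:8][N-:4]c1ccccc1.CO[C:6](C)=[CH2:7]>>CO[C@@:6]1(C)[N:4](c2ccccc2)[N:8]=[C:9](Cl)[CH2:7]1`: C9-C7 forms and N4-C6 forms, and the product is `CO[C@:6]1(C)[CH2:7][C:9](Cl)=[N:8][N:4]1c1ccccc1`, with C6 bonded to the nitrogen that bears the phenyl group. The substituted carbon at carbon path is drawn as `Cl[C:9]#[N+:8][N-:4]c1ccccc1.CO[C:6](C)=[CH2:7]>>CO[C@:6]1(C)[C:9](Cl)=[N:8][N:4](c2ccccc2)[CH2:7]1`: C9-C6 forms and N4-C7 forms, and the product is `CO[C@@:6]1(C)[CH2:7][N:4](c2ccccc2)[N:8]=[C:9]1Cl`, with C6 bonded to the carbon that bears the chlorine. On both paths the bond between C6 and C7 drops to a single bond, and C9-N8, drawn triple in the reactant, stands double in the product.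

The fork leaves several questions open. How far apart do the atoms of each new bond stand at the two saddle points? How high is each barrier, and by how much do the two differ? Do the charges at the saddle points differ on the atoms that take up the new bonds?

The optimised saddle points carry the distances. One has 2.41 Å for C9-C7 and 2.69 Å for N4-C6 at the transition state of the substituted carbon at nitrogen path. The other has 2.35 Å for C9-C6 and 2.42 Å for N4-C7 at the transition state of the substituted carbon at carbon path.

With these structures in hand the energies can enter, and unless the sentence names something else, read every energy as electronic energy at ωB97M-V/def2-TZVP on geometries from B3LYP-D3(BJ)/def2-SVP in the gas phase and every barrier as measured from the separated molecules. For the pair of saddle points, from the substituted carbon at nitrogen path to the substituted carbon at carbon path the barrier in electronic energy above the separated molecules at ωB97M-V/def2-TZVP//B3LYP-D3(BJ)/def2-SVP in the gas phase goes up by 4.1 kcal/mol, from 3.5 kcal/mol to 7.6 kcal/mol. The substituted carbon at nitrogen path is favoured over the substituted carbon at carbon path, of the paths computed.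

The products come next, each with its new ring closed. The reaction energy in electronic energy between the separate, relaxed molecules of the two sides at ωB97M-V/def2-TZVP//B3LYP-D3(BJ)/def2-SVP in the gas phase on the substituted carbon at nitrogen path, -75.6 kcal/mol, is lower than that on the substituted carbon at carbon path, -71.1 kcal/mol.

The question of charge at the saddle points remains open, and bond orders are Wiberg bond orders in the IAO basis and charges are IAO charges, at B3LYP-D3(BJ)/def2-SVP. C9 and N4 are the atoms of `Cl[C:9]#[N+:8][N-:4]c1ccccc1` that take up the new bonds on either path. The charge on C9 at the transition state of the substituted carbon at nitrogen path, -0.06 e, and that at the transition state of the substituted carbon at carbon path, -0.07 e, are about the same. The charge on N4 at the transition state of the substituted carbon at carbon path, -0.17 e, is more positive than that at the transition state of the substituted carbon at nitrogen path, -0.20 e. The two carbons of `[CH2:7]=[C:6](C)OC` can be read in the same way. One saddle point has a charge of 0.24 e on C6 at the transition state of the substituted carbon at nitrogen path and a charge of -0.39 e on C7. The other has a charge of 0.23 e on C6 at the transition state of the substituted carbon at carbon path and a charge of -0.36 e on C7.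

How far along the paths do these structures stand? In the calculation, the transition state is early in both paths.

A second pair of barriers completes the account: the barrier in electronic energy above the separated molecules at B3LYP-D3(BJ)/def2-SVP in the gas phase on the substituted carbon at carbon path, 2.7 kcal/mol, is higher than that on the substituted carbon at nitrogen path, -1.7 kcal/mol.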